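How high is the barrier for `CC[N+:6](=[CH2:7])[O-:3].COC(=O)C[C:1](C)=[CH2:5]>>CC[N:6]1[CH2:7][CH2:5][C@@:1](C)(CC(=O)OC)[O:3]1`, and what does its transition state look like?

Seeing these structures, the forecaster thought that the two new bonds would form unevenly. Before we follow that thought, let us read the drawing together, one atom at a time.

As drawn, from left to right, this step is a 1,3-dipolar cycloaddition of a nitrone to an alkene. Partner A is `[CH2:7]=[N+:6]([O-:3])CC`, which bears O3, N6 and C7, and partner B is `[CH2:5]=[C:1](C)CC(=O)OC`, which bears C1 and C5. C7-C5 and O3-C1 are the two bonds that form. The C7-N6 double bond and the C5-C1 double bond each drop to a single bond. N6 keeps its ethyl group throughout. C1 bears a methyl group and the methylene that carries the ester group. In the product, O3, N6, C7, C5 and C1 make up a ring of five atoms, and C1 is a quaternary carbon.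

Now back to that first thought. The forecaster mistook the nitrone carbon for the nucleophilic end, which in a nitrone is the oxygen, and reasoned that C7-C5 should be the shorter forming bond at the transition state, because it would join that carbon to the unsubstituted end of the alkene. It expected O3-C1 to stay the longer of the two, since C1 would become a quaternary centre and, it supposed, would be the less electrophilic alkene carbon; that supposition is probably mistaken, as the substituted carbon of such an alkene is usually the more electrophilic one. The forecaster argued that this step would be exothermic and that its transition state would be early, with both forming bonds still long. For the barrier, the forecaster pictured a simple alkyl nitrone meeting an unactivated alkene. It reasoned that the two substituents on C1 would add to the barrier of such a pair.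

Those were the expectations, so let us turn to the calculation, and take the geometry before any energy. The finished ring gives us a yardstick: it has C7-C5 at 1.54 Å at the product end of the path and O3-C1 at 1.46 Å.

Start with the carbon-carbon bond. The optimised structure has C7-C5 at 2.11 Å at the transition state. The forecast of 2.20 Å for C7-C5 is 0.09 Å longer than the calculated value and counts as a hit.

Turn now to the other new bond. The same structure has O3-C1 at 2.21 Å. The forecast of 2.55 Å for O3-C1 is 0.34 Å longer than the calculated value.

Distances are one measure of progress along the path, and bond orders are another. The bond orders are of Wiberg's kind, in the IAO basis and the charges are IAO charges, at B3LYP-D3(BJ)/def2-SVP. For the new bonds, the calculation shows C7-C5 with a bond order of 0.44 at the transition state and O3-C1 with a bond order of 0.29. Within the partners it shows C7-N6 with a bond order of 1.36, C5-C1 with a bond order of 1.48 and N6-O3 with a bond order of 1.21. C7-C5 has made 44% of its change in bond order, and O3-C1 has made 32% of its change in bond order. The two forming bonds have made 38% of their change in bond order on average. The blind forecast that the transition state would be early holds: the transition state is early.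

Next, look at the motion that carries the structure across the pass. The saddle point has a single imaginary frequency of 404i cm-1. C7-C5 makes up 70% of the stretching of the two forming bonds in the imaginary mode, and O3-C1 makes up 30% of the stretching of the two forming bonds in the imaginary mode. The path runs in one stage.

That leaves the energies, which is where your question began. What follows is electronic energy at ωB97X-D/def2-TZVP on geometries from B3LYP-D3(BJ)/def2-SVP in the gas phase, with each barrier counted from the complex of the two partners, wherever nothing else is named. The ring closure comes with a reaction energy that comes to -23.7 kcal/mol between the minima at the two ends of the path, in electronic energy at ωB97X-D/def2-TZVP//B3LYP-D3(BJ)/def2-SVP in the gas phase.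

Both partners have to change shape on the way to the pass, and they attract each other once they are close. The electronic distortion energy of partner A at B3LYP-D3(BJ)/def2-SVP in the gas phase, 15.2 kcal/mol, is larger than that of partner B, 11.2 kcal/mol. Set against those costs stands an electronic interaction energy of -24.2 kcal/mol between the two distorted partners at the transition state at B3LYP-D3(BJ)/def2-SVP in the gas phase.

Your barrier is the one counted from the complex, so let us finish there. With the saddle point and the minima on both sides kept as optimised at B3LYP-D3(BJ)/def2-SVP, the barrier in electronic energy above the complex of the two partners in the gas phase comes to 14.9 kcal/mol at B3LYP-D3(BJ)/def2-SVP, 17.0 kcal/mol at B3LYP/6-31G(d), 15.6 kcal/mol at M06-2X/6-31G(d), 18.9 kcal/mol at ωB97X-D/6-311+G(d,p) and 20.0 kcal/mol at ωB97X-D/def2-TZVP. The blind forecast of 16.0 kcal/mol for the barrier in electronic energy above the complex of the two partners at ωB97X-D/def2-TZVP//B3LYP-D3(BJ)/def2-SVP in the gas phase lies 4.0 kcal/mol under the calculated value.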